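`C1[C@@H:9]2[CH2:3]O[CH2:1][C@H:6]12`

An oxygen atom stands between C1 and C3 in `C1[C@@H:9]2[CH2:3]O[CH2:1][C@H:6]12`, and each of these two carbons is a methylene group: C1 carries H1 and one unnamed hydrogen, C3 carries H3 and one unnamed hydrogen. Next to them stand C6 and C9, joined to C1 and C3 respectively, and each of these bears one hydrogen. The step as drawn is `C1[C@@H:9]2[CH2:3]O[CH2:1][C@H:6]12>>C1[CH:9]=[CH:3]O[CH:1]=[CH:6]1.[H][H]`. What is called its class here: steps of two public data sets, computed anew, whose bonds form, break and change in order between the same elements and in the same pattern as this one's.

What is the starting molecule? It consists of two rings that share the bond C6-C9. One is a five-membered ring of C1, the oxygen, C3, C9 and C6. The other is a three-membered ring of C6, C9 and an unlabelled methylene group. No substituent sits on either ring.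

Which bonds break? Three do: C1-H1, C3-H3 and C6-C9. Two of these are carbon-hydrogen bonds on the carbons that flank the oxygen, and the third is the bond shared by the two rings.

Which bond forms? One does: H1-H3 is the new bond, and the two hydrogens leave as `[H][H]`.

How do the reacting atoms stand at the saddle point? They form a ring of six atoms, running H1, C1, C6, C9, C3, H3 and back to H1.

What is new in the product `[CH:6]1=[CH:1]O[CH:3]=[CH:9]C1`? C6-C1 rises to a double bond and C3-C9 rises to a double bond. The two rings have become one six-membered ring, with the oxygen between the two double bonds and the unlabelled methylene group between C6 and C9. C1, C3, C6 and C9 now bear one hydrogen each.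

Electronic energies in the gas phase, barriers from the minimum at the reactant end of the path; both levels on geometries from B3LYP-D3(BJ)/def2-SVP. This step's barrier reads 84.5 kcal/mol at M06-2X/def2-TZVP and 83.9 kcal/mol at ωB97M-V/def2-TZVP, a move by -0.6 kcal/mol. Eight of ten of the 35 steps of its class computed alike show a move between -0.7 kcal/mol and +2.0 kcal/mol, with a median of +1.0 kcal/mol: this step lies inside that span. Add the class's median to a barrier at M06-2X/def2-TZVP: in eight of ten or more of these steps the sum lay within 1.7 kcal/mol of the barrier at ωB97M-V/def2-TZVP; on a next step of the class allow for as much. On this step itself 84.5 kcal/mol with the median added gives 85.5 kcal/mol, 1.6 kcal/mol from the 83.9 kcal/mol at ωB97M-V/def2-TZVP: within that allowance; taken as it is, the barrier at M06-2X/def2-TZVP misses that at ωB97M-V/def2-TZVP by 0.6 kcal/mol; this step is itself among the 35 steps counted.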